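`O=C(C(F)(F)F)[C:2]#[N+:3][S-:7].C[C:8](c1cccs1)=[O:9]`

Look at the two molecules as drawn. In the first, C2 carries a trifluoroacetyl group and is triple-bonded to N3, and N3 carries S7; the drawing puts a formal plus on N3 and a formal minus on S7. In the second, C8 carries a methyl group and a thiophene ring and is double-bonded to O9. Here is the reaction: `O=C(C(F)(F)F)[C:2]#[N+:3][S-:7].C[C:8](c1cccs1)=[O:9]>>C[C@:8]1(c2cccs2)[S:7][N:3]=[C:2](C(=O)C(F)(F)F)[O:9]1`.

As drawn, from left to right, this step is a 1,3-dipolar cycloaddition of a nitrile sulfide to a carbonyl group.

Which bonds have to change? Two new bonds form, C2-O9 and S7-C8, so a ring of five atoms closes: C2, N3, S7, C8, O9. O9-C8 drops to a single bond, and C2-N3, drawn triple, stands double in the product. The calculation located the saddle point and the minima on both sides at B3LYP-D3(BJ)/def2-SVP, and each of the other levels you will meet is a single point on those geometries.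

What is open? How high is the barrier, and how far does that number differ from level to level? And what separates the two sides of the reaction?

The level is B3LYP-D3(BJ)/def2-SVP in the gas phase, the energies are given in electronic energy and a barrier is counted from the separated molecules, unless something else is named. Take the barrier now: the barrier in electronic energy above the separated molecules in the gas phase, always with the saddle point and the minima on both sides as optimised at B3LYP-D3(BJ)/def2-SVP, comes to 2.2 kcal/mol at B3LYP-D3(BJ)/def2-SVP, 7.0 kcal/mol at B3LYP-D3(BJ)/def2-TZVP, 9.8 kcal/mol at M06-2X/def2-TZVP, 6.3 kcal/mol at PBE0-D3(BJ)/def2-TZVP, 7.5 kcal/mol at ωB97M-V/def2-TZVP and 6.4 kcal/mol at ωB97X-D/def2-SVP.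

What separates the two sides? The calculation has a reaction energy that comes to -27.5 kcal/mol in electronic energy between the separate, relaxed molecules of the two sides at B3LYP-D3(BJ)/def2-SVP in the gas phase. Beside it stands a reaction energy that comes to -24.1 kcal/mol in electronic energy between the separate, relaxed molecules of the two sides at B3LYP-D3(BJ)/def2-TZVP//B3LYP-D3(BJ)/def2-SVP in the gas phase. Next come a reaction energy that comes to -32.7 kcal/mol in electronic energy between the separate, relaxed molecules of the two sides at M06-2X/def2-TZVP//B3LYP-D3(BJ)/def2-SVP in the gas phase and a reaction energy that comes to -34.0 kcal/mol in electronic energy between the separate, relaxed molecules of the two sides at PBE0-D3(BJ)/def2-TZVP//B3LYP-D3(BJ)/def2-SVP in the gas phase. The remaining two are a reaction energy that comes to -37.1 kcal/mol in electronic energy between the separate, relaxed molecules of the two sides at ωB97M-V/def2-TZVP//B3LYP-D3(BJ)/def2-SVP in the gas phase and a reaction energy that comes to -33.8 kcal/mol in electronic energy between the separate, relaxed molecules of the two sides at ωB97X-D/def2-SVP//B3LYP-D3(BJ)/def2-SVP in the gas phase.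

Back to the barrier: how far does each level stand from the geometry's own? You take them in the same order as before. Start with the level that differs in its basis set alone. With B3LYP-D3(BJ)/def2-SVP as the reference, B3LYP-D3(BJ)/def2-TZVP//B3LYP-D3(BJ)/def2-SVP gives a barrier, counted from the separated molecules, that is 4.8 kcal/mol higher, in electronic energy in the gas phase. Now the next name: with B3LYP-D3(BJ)/def2-SVP as the reference, M06-2X/def2-TZVP//B3LYP-D3(BJ)/def2-SVP gives a barrier, counted from the separated molecules, that is 7.6 kcal/mol higher, in electronic energy in the gas phase. The one after it? Here, with B3LYP-D3(BJ)/def2-SVP as the reference, PBE0-D3(BJ)/def2-TZVP//B3LYP-D3(BJ)/def2-SVP gives a barrier, counted from the separated molecules, that is 4.1 kcal/mol higher, in electronic energy in the gas phase. Two names remain. For the first of them, with B3LYP-D3(BJ)/def2-SVP as the reference, ωB97M-V/def2-TZVP//B3LYP-D3(BJ)/def2-SVP gives a barrier, counted from the separated molecules, that is 5.3 kcal/mol higher, in electronic energy in the gas phase. And for the second, with B3LYP-D3(BJ)/def2-SVP as the reference, ωB97X-D/def2-SVP//B3LYP-D3(BJ)/def2-SVP gives a barrier, counted from the separated molecules, that is 4.2 kcal/mol higher, in electronic energy in the gas phase.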